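In the reaction `C[C:6](C)=[S+:9][O-:5].O=C(C(F)(F)F)[C:2]1=[CH:7]CCC1>>C[C:6]1(C)[S:9][O:5][C@H:7]2CCC[C@@:2]12C(=O)C(F)(F)F`, two methyl groups sit on C6 of the sulfine, the carbon at one end of its three-atom chain, and O5 stands at the other end with S9 between them. On the partner, a five-membered carbocycle with one ring double bond, C2 carries a carbonyl group that bears a trifluoromethyl group, and a ring methylene group is its third neighbour beside C7. Next to it, C7 carries one hydrogen and a second ring methylene group. The step drawn here, read from left to right, is a 1,3-dipolar cycloaddition of a sulfine (a thiocarbonyl oxide) to an alkene. The group on the reacting carbon of the ring sits under the dipole's middle atom, and the ring that holds the reacting double bond points away from that atom. The sulfine is drawn with a double bond between C6 and S9, a formal positive charge on S9 and a formal negative charge on O5. Two bonds form: C6-C2 and O5-C7. C6-S9 drops to a single bond, and C2-C7 drops to a single bond. The product carries no formal charge, and S9 in it is bonded to C6 and O5. A new five-membered ring runs through C6, S9, O5, C7 and C2, and it shares C2-C7 with the carbocycle. C2 has four carbon neighbours in the product, C7 is bonded to O5 and one hydrogen, and the drawing fixes the configuration at both. The zero of every barrier is the separated molecules; the level is B3LYP-D3(BJ)/def2-SVP throughout, and the kind of energy is electronic; a solvent model enters by single points alone, on the geometries optimised in the gas phase. This step's barrier stands at 2.6 kcal/mol in the gas phase and at 4.8 kcal/mol in a conductor-like polarizable continuum model of acetonitrile; that makes a shift of +2.2 kcal/mol. Looking at all 492 counted steps of this class, the median of the shifts is +2.5 kcal/mol, and +1.2 kcal/mol to +3.6 kcal/mol is the span of eight in ten; this step does not belong to those counted and lies within that span. If a further step of this class is in question, the barrier in the gas phase plus 2.5 kcal/mol serves as the estimate of the one in the conductor-like model of acetonitrile; the margin that goes with the estimate is 1.3 kcal/mol (so far does the span reach from its median); the margin is as wide as the shift scatters in the class and says nothing of a model's accuracy; the margin of this class is larger than half of its median shift (1.3 kcal/mol against 2.5 kcal/mol): in eight of ten counted steps the barrier shifts the same way, by +1.2 kcal/mol at one end and +3.6 kcal/mol at the other. Carried out on this step, the rule gives 2.6 kcal/mol plus 2.5 kcal/mol, that is 5.1 kcal/mol; the barrier computed in the conductor-like model of acetonitrile is 4.8 kcal/mol; the gap, 0.3 kcal/mol, lies inside the margin; the barrier in the gas phase, left as it is, lies 2.2 kcal/mol from the value computed in the conductor-like model of acetonitrile. Oxidised sulfur needs a larger basis than def2-SVP. On the same geometries the more reliable ωB97M-V/def2-TZVP gives this step a gas-phase barrier of 14.8 kcal/mol.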